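B: Which bond has come further at the saddle point, and what does the passage cost, in this step: `COC(OC)[C@:1]([CH:9](OC)OC)([O-:8])[CH:4]=[O:3]>>COC(OC)[C:1](=[O:8])[C@@H:4]([CH:9](OC)OC)[O-:3]`?

A: The step drawn here, read from left to right, is an alpha-ketol rearrangement of an alkoxide, a carbon group passing from the carbinol carbon to the carbonyl carbon.

B: What sits on the reacting atoms?

A: C1 carries O8 with the negative charge, the formyl carbon C4 with its O3, and two dimethoxymethyl groups, one of them attached through C9. C4 also bears one hydrogen.

B: Which bonds have to change?

A: C9-C4 forms and C1-C9 breaks, so one whole dimethoxymethyl group passes from C1 to C4. O8-C1 rises to a double bond, C4-O3 drops to a single bond, and the negative charge ends on O3.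

B: Then the open questions: how long are those two carbon-carbon bonds at the saddle point, and how far has each come?

A: The optimised structure has C9-C4 at 2.24 Å and C1-C9 at 2.16 Å at the transition state, with a single imaginary frequency of 215i cm-1. The bond orders are of Wiberg's kind, in the IAO basis and the charges are IAO charges, at B3LYP-D3(BJ)/ma-def2-SVP (with p functions on hydrogen). On that scale the saddle point carries a bond order of 0.28 for C9-C4 at the transition state and a bond order of 0.31 for C1-C9. At the transition state, C9-C4 is less advanced than C1-C9. Put as progress, C9-C4 has covered 30% of the way to its product bond order at the transition state, while C1-C9 has covered 66% of the way to its product bond order.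

B: Where between reactant and product does it lie?

A: The saddle point is central, and the two forming and breaking bonds have made 48% of their change in bond order on average at the transition state. The path has a single stage.

B: What do the charges do on the carbon receiving the group and on the carbon giving it up?

A: The receiving carbon shows 0.24 e on C4 at the reactant end of the path, then 0.15 e on C4 at the transition state. At the carbon that gives up the group, the calculation has 0.17 e on C1 at the reactant end of the path, then 0.25 e on C1 at the transition state.

B: How high is the pass?

A: The setting, unless another is named: electronic energy, ωB97M-V/def2-TZVP//B3LYP-D3(BJ)/ma-def2-SVP (with p functions on hydrogen), a conductor-like polarizable continuum model of water; a barrier is measured from the minimum at the reactant end of the path; the geometries were optimised in that medium too. On that footing, the step needs a 24.8 kcal/mol barrier at ωB97M-V/def2-TZVP//B3LYP-D3(BJ)/ma-def2-SVP (with p functions on hydrogen) in a conductor-like polarizable continuum model of water, in electronic energy, above the minimum at the reactant end of the path.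

B: And where does the step end?

A: The path closes with a reaction energy of -3.8 kcal/mol at ωB97M-V/def2-TZVP//B3LYP-D3(BJ)/ma-def2-SVP (with p functions on hydrogen) in a conductor-like polarizable continuum model of water, in electronic energy, between the minima at the two ends of the path.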